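`CC[C:8]1=[C:9](C)[C@:7]2(C)[N:2]=[N:6][C@H:5]1[N:10]=[N:4]2>>CC[c:8]1[cH:5][n:6][n:2][c:7](C)[c:9]1C.[N:10]#[N:4]`

`CS[C:8]1=[C:9](C)[C@:7]2(C)[N:2]=[N:6][C@H:5]1[N:10]=[N:4]2>>CS[c:8]1[cH:5][n:6][n:2][c:7](C)[c:9]1C.[N:10]#[N:4]`

The two reactions shown share their class: either one, taken from left to right as drawn, is a retro-Diels-Alder loss of dinitrogen from the bicyclic adduct of an azine and an alkyne.

Same in both, the ethyl member and the methylthio member: the left-hand side is one bicyclic molecule, its bridgeheads C5 and C7 joined by three two-atom bridges, N6 and N2, N10 and N4, C8 and C9, each drawn with a double bond. The right-hand side is two molecules: dinitrogen, made of N4 and N10, and a six-membered ring of C5, N6, N2, C7, C9 and C8 with its two nitrogens adjacent. Gone on the right are C7-N4 and N10-C5, the two bonds that tie the N4 and N10 bridge to the bridgeheads. N4-N10, double on the left, is a triple bond on the right. C7-N2, C7-C9, C5-N6 and C5-C8 gain double-bond character in the ring. N6-N2, drawn double on the left, is a ring bond on the right.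

The one changed group stands on C8: ethyl in the ethyl member, methylthio, attached through sulfur, in the methylthio member. On the left C8 carries it on an atom of C5-C8, next to C5, which holds one of the two breaking bonds. On the right it sits on the ring carbon C8, between C5 and C9.

What is compared throughout is the electronic reaction energy in the gas phase; reaction energies are ranked with their signs, the more negative being the lower, and not ranked at 1.0 kcal/mol or less apart; structures are not part of the comparison: reactants and products are those optimised at B3LYP-D3(BJ)/def2-SVP for both levels; right-hand side less left-hand side, taken between the separate, relaxed molecules of the two sides: that is either member's reaction energy.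

The ethyl member's reaction energy at M06-2X/def2-TZVP amounts to -62.9 kcal/mol, the methylthio member's to -64.0 kcal/mol; the methylthio member's reaction energy is the lower of the two, by 1.1 kcal/mol.

At ωB97M-V/def2-TZVP the ethyl member shows a reaction energy of -60.7 kcal/mol, the methylthio member one of -61.2 kcal/mol; the two differ by 0.5 kcal/mol: too close to call.

The difference, the methylthio member's reaction energy less the ethyl member's, is itself a reaction energy: that of a formal exchange, the methylthio member's reaction run forwards and the ethyl member's run backwards.

The step from M06-2X/def2-TZVP to ωB97M-V/def2-TZVP changes the reaction energy of the ethyl member by +2.2 kcal/mol and that of the methylthio member by +2.8 kcal/mol; the difference reads -1.1 kcal/mol at M06-2X/def2-TZVP and -0.5 kcal/mol at ωB97M-V/def2-TZVP and so changes by 0.6 kcal/mol.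

From 42 reactions of this class 53 pairs were formed and counted: by size, reaction energies shift by 2.0 kcal/mol in the median and differences change by 0.1 kcal/mol; eight in ten differences change by no more than 0.3 kcal/mol; of 29 pairs with a lower member at M06-2X/def2-TZVP, that member is still the lower at ωB97M-V/def2-TZVP in 28, the other one in none, and the call is too close in 1; the pairs counted for the class include this pair.

Given a further pair from this class, the difference at M06-2X/def2-TZVP is kept as the estimate at ωB97M-V/def2-TZVP, with 0.3 kcal/mol either way covering eight cases out of ten; the lower member stays the lower in 28 of 29 pairs that can be ranked; single reaction energies are shifted at least twice as much, 2.0 kcal/mol against 0.1 kcal/mol in the median; the 0.3 kcal/mol reflects how the differences scatter, not how accurate either level is.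

In this pair the difference changes by 0.6 kcal/mol, outside the rule's 0.3 kcal/mol; at M06-2X/def2-TZVP the lower reaction energy belongs to the methylthio member; at ωB97M-V/def2-TZVP the call is too close.

How often such an estimate holds was counted on some computed cases of the class; for further cases it may hold less often.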